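A ring of four atoms carries the bond changes at the saddle point of this step, drawn as `C/[C:6]([C:5]#N)=[CH:7]/[CH:4]=O>>C[C:6]#[CH:7].N#[C:5][CH:4]=O`. In this step, as in every member of its class, a carbon-carbon bond forms, two carbon-carbon bonds break and a carbon-carbon double bond becomes a triple bond; the members are steps that start from one molecule, all from a public data set and recomputed here. For the class it counts which bonds change and which of them share an atom, nothing else in the molecule; no member has more than 10 non-hydrogen atoms.

Which atoms make up that ring? They are C4, C5, C6 and C7.

What does the starting molecule look like? It is a single open chain, `C/[C:6]([C:5]#N)=[CH:7]/[CH:4]=O`, an unsaturated aldehyde with a carbon-carbon double bond between C6 and C7. C6 bears a methyl group and a cyano group, whose carbon is C5. C7 bears one hydrogen and a formyl group, whose carbon is C4. C4 carries its own hydrogen and a double bond to oxygen, and C5 carries a triple bond to nitrogen.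

Which bonds change, and how? C4-C5 forms and joins the formyl carbon to the cyano carbon. C6-C5 breaks and parts the cyano group from C6. C4-C7 breaks and parts the formyl group from C7. C6-C7 rises to a triple bond.

What is new on the right-hand side? Two molecules stand there. One is propyne, `[CH:7]#[C:6]C`, whose new triple bond has the methyl group on C6 and the hydrogen on C7. The other is formyl cyanide, `N#[C:5][CH:4]=O`, where C4 now bears C5 beside its hydrogen and its oxygen.

Both barriers count from the minimum at the reactant end of the path, at B3LYP-D3(BJ)/def2-SVP, with geometries and harmonic frequencies of that level, as an ideal gas at 298.15 K and 1 atm; in this class one molecule passes through the saddle point. A free energy of activation holds more than the electronic barrier: the changes in zero-point energy and thermal enthalpy, and the entropy change times minus the temperature. For this step the calculation gives 94.4 kcal/mol in electronic energy and 90.9 kcal/mol in free energy: its correction is -3.5 kcal/mol. Taken alone the entropy term amounts to -0.1 kcal/mol; with one molecule, translation is kept and rotation nearly so, and what changes is vibration. -3.0 kcal/mol is the median correction over 52 of the class's steps, and -4.0 kcal/mol to -2.1 kcal/mol holds four in five of them; the step told here lies inside that range. With only the electronic barrier of a further step in hand: take off 3.0 kcal/mol, keep 1.0 kcal/mol as margin; at least four of five counted steps lay inside. Applied here the rule yields 91.4 kcal/mol, the calculation 90.9 kcal/mol; that leaves 0.5 kcal/mol, which is inside the margin.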